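I read the drawing before anything else. Here is the step: `F[C:9]([CH:8]=[CH2:1])=[CH2:4].c1coc([CH:6]=[S:7])n1>>F[C:9]1=[CH:8][CH2:1][C@H:6](c2ncco2)[S:7][CH2:4]1`. Fluorine sits on C9. C9 carries the methylene end C4 through a double bond and is joined to C8, and C8 carries the methylene end C1 through a second double bond. So C1, C8, C9 and C4 run in a chain of four carbons, with fluorine on an inner carbon. In the other molecule, C6 bears one hydrogen and a five-membered ring holding oxygen and nitrogen. That ring is attached through the carbon lying between those two atoms. C6 is double-bonded to S7.

Now I follow the atoms across the arrow. C1-C6 forms. C4-S7 forms. C8-C9 rises to a double bond. C1-C8 drops to a single bond, C9-C4 drops to a single bond, and C6-S7 drops to a single bond. A ring of six atoms closes in the product, with sulfur in it and fluorine on C9. The step drawn here, read from left to right, is a hetero-Diels-Alder reaction of a diene with a thiocarbonyl compound. The transition state in the calculation is endo, and its reacting atoms form a ring of six atoms.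

So I have one saddle point and several things to pin down. How high does it stand? From which zero do I count? What happens to the number when I change the level on fixed geometries? What happens when I add a continuum?

I fix the convention now. The level is ωB97M-V/def2-TZVP//B3LYP-D3(BJ)/def2-SVP in the gas phase, the energies are given in electronic energy and a barrier is counted from the separated molecules, unless something else is named. With that settled, this step has a barrier that comes to 8.9 kcal/mol above the separated molecules, in electronic energy at ωB97M-V/def2-TZVP//B3LYP-D3(BJ)/def2-SVP in the gas phase.

I keep the structures and change only the method for the energy. Level after level on the same structures (the saddle point and the minima on both sides, from B3LYP-D3(BJ)/def2-SVP), the barrier in electronic energy above the separated molecules in the gas phase reads 4.1 kcal/mol at B3LYP-D3(BJ)/def2-SVP, 6.9 kcal/mol at M06-2X/6-311+G(d,p), 10.4 kcal/mol at ωB97X-D/def2-TZVP and 8.9 kcal/mol at ωB97M-V/def2-TZVP. Now I measure against the level that made the geometries. From B3LYP-D3(BJ)/def2-SVP to M06-2X/6-311+G(d,p)//B3LYP-D3(BJ)/def2-SVP the barrier, counted from the separated molecules, rises by 2.8 kcal/mol; both barriers are in electronic energy in the gas phase. I take the next comparison the same way. From B3LYP-D3(BJ)/def2-SVP to ωB97X-D/def2-TZVP//B3LYP-D3(BJ)/def2-SVP the barrier, counted from the separated molecules, rises by 6.3 kcal/mol; both barriers are in electronic energy in the gas phase.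

The medium is the last thing I vary. One solvent comes in two continuum models. The barrier, counted from the separated molecules, moves by 0.4 kcal/mol on the way from the gas phase into a conductor-like polarizable continuum model of acetonitrile, at B3LYP-D3(BJ)/def2-SVP, in electronic energy: the two values count as about the same. The barrier, counted from the separated molecules, moves by 0.8 kcal/mol on the way from the gas phase into the SMD (solvation model based on density) continuum model of acetonitrile, at B3LYP-D3(BJ)/def2-SVP, in electronic energy: the two values count as about the same. The other solvent comes in the same two models. The barrier, counted from the separated molecules, moves by 0.2 kcal/mol on the way from the gas phase into a conductor-like polarizable continuum model of toluene, at B3LYP-D3(BJ)/def2-SVP, in electronic energy: the two values count as about the same. The barrier, counted from the separated molecules, moves by 0.1 kcal/mol on the way from the gas phase into the SMD (solvation model based on density) continuum model of toluene, at B3LYP-D3(BJ)/def2-SVP, in electronic energy: the two values count as about the same.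

One question remains: where does the step lead? The step has a -33.7 kcal/mol reaction energy between the minima at the two ends of the path, in electronic energy at B3LYP-D3(BJ)/def2-SVP in the gas phase. The step shows a -40.1 kcal/mol reaction energy between the minima at the two ends of the path, in electronic energy at ωB97M-V/def2-TZVP//B3LYP-D3(BJ)/def2-SVP in the gas phase.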